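The forecaster's first thought went to the benzene ring that carries the allyl ether in `Brc1ccc(-[c:9]2ccc[c:5]([O:1][CH2:3][CH:4]=[CH2:7])[cH:6]2)cc1>>Brc1ccc([C:9]2=CC=C[C:5](=[O:1])[C@@H:6]2[CH2:7][CH:4]=[CH2:3])cc1`. Reading the left side: O1 links C5 of that ring to the allyl chain, which runs C3, C4, C7 with its double bond between C4 and C7. C6 is the ring carbon between C5 and C9, and C9 carries the bromophenyl group. Reading the right side: the six-membered ring is now a cyclohexadienone, O1 sits on C5 as a carbonyl oxygen, and C6 is a tetrahedral carbon with a hydrogen and the allyl chain, now attached through C7. So C6-C7 forms and O1-C3 breaks. C5-O1 rises to a double bond, C3-C4 rises to a double bond and C4-C7 drops to a single bond. C6-C5 and C9-C6 each drop to a single bond.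

The step drawn here, read from left to right, is a Claisen-type [3,3]-sigmatropic rearrangement of an allyl vinyl or allyl aryl ether, sulfide or amine.

The forecaster reasoned that the ring would pay dearly for giving up its benzene character. It thought the boat arrangement would cost extra energy. The forecaster argued that a new tetrahedral centre at C6 would add a further cost beside the biaryl junction at C9. The forecaster concluded that all three costs would go into the barrier. On the position of the transition state, the forecaster reasoned that the step would be uphill in this direction. It thought this would place the transition state a little past the midpoint. The forecaster judged that the two bonds would still change in concert, so it concluded that the transition state would be central. For the distances, the forecaster pictured a somewhat dissociative structure. It expected O1-C3 to be stretched well past a single bond, and it expected C6-C7 to be only partly made.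

Now the energies. Here barriers are counted from the reactant at its lowest located minimum; unless something else is named they are given in electronic energy, in the gas phase, at PBE0-D3(BJ)/def2-TZVP//B3LYP-D3(BJ)/def2-SVP. This step's numbers are for its boat transition state. The step comes with an 8.7 kcal/mol reaction energy in electronic energy between the separate, relaxed molecules of the two sides at PBE0-D3(BJ)/def2-TZVP//B3LYP-D3(BJ)/def2-SVP in the gas phase. How high is the climb? The calculation gives a barrier in electronic energy above the reactant at its lowest located minimum at PBE0-D3(BJ)/def2-TZVP//B3LYP-D3(BJ)/def2-SVP in the gas phase that comes to 39.2 kcal/mol. The blind forecast of 37.0 kcal/mol for the barrier in electronic energy above the reactant at its lowest located minimum at PBE0-D3(BJ)/def2-TZVP//B3LYP-D3(BJ)/def2-SVP in the gas phase was 2.2 kcal/mol too low.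

On to the geometry of the saddle point, which has a single imaginary frequency of 354i cm-1. The new carbon-carbon bond ends up with C6-C7 measuring 1.57 Å at the product end of the path. The optimised saddle geometry has C6-C7 measuring 2.26 Å at the transition state. The forecast of 2.25 Å for C6-C7 was 0.01 Å too short, which counts as a hit. The carbon-oxygen bond starts out with O1-C3 measuring 1.42 Å at the reactant end of the path. At the saddle the computed geometry has O1-C3 measuring 2.18 Å at the transition state. The forecast of 1.95 Å for O1-C3 was 0.23 Å too short. Which of the two bonds carries the motion of the imaginary mode? C6-C7 makes up 54% of the stretching of the two forming and breaking bonds in the imaginary mode, and O1-C3 makes up 46% of the stretching of the two forming and breaking bonds in the imaginary mode.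

Next come the bond orders, where bond orders are Wiberg bond orders in the IAO basis and charges are IAO charges, at B3LYP-D3(BJ)/def2-SVP. The two bonds that form and break show a C6-C7 bond order of 0.34 at the transition state and an O1-C3 bond order of 0.26. Around the ring carbon C5 the calculation has a C5-O1 bond order of 1.46 and a C6-C5 bond order of 1.18, and C9-C6 comes with a C9-C6 bond order of 1.24. In the allyl chain there is a C3-C4 bond order of 1.53 and a C4-C7 bond order of 1.43. For the charge on the oxygen, set O1 with a charge of -0.33 e at the reactant end of the path beside O1 with a charge of -0.46 e at the transition state. For the carbon it departs from, set C3 with a charge of -0.04 e at the reactant end of the path beside C3 with a charge of -0.16 e at the transition state.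

What about the progress of the two main bonds? C6-C7 stands at 36% of its change in bond order, and O1-C3 stands at 72% of its change in bond order. At the transition state, O1-C3 is further along than C6-C7. Along the path the bonds change in one stage. The two forming and breaking bonds have made 54% of their change in bond order on average at the transition state. The blind forecast that the transition state would be central holds: the transition state is central.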